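`CO[C:1](=O)[C@@:2]1(C)[CH:9]=[CH:6][CH:5]=[C:7]1CC#N>>CO[C:1](=O)[C@@:7]1(CC#N)[C:2](C)=[CH:9][CH:6]=[CH:5]1`

`CO[C:1](=O)[C@:2]1(C)[CH:9]=[CH:6][CH:5]=[C:7]1OC(C)C>>CO[C:1](=O)[C@:7]1(OC(C)C)[C:2](C)=[CH:9][CH:6]=[CH:5]1`

As drawn, from left to right, either reaction is a [1,5]-sigmatropic shift of an acyl group around a cyclopentadiene ring.

Same in both: the ring and every atom that reacts. Each starting molecule is a cyclopentadiene, a five-membered carbon ring. Going round it from the saturated carbon, the ring runs C2, C9, C6, C5, C7 and back to C2. C2 carries a methyl group and a methyl ester group, whose carbonyl carbon is C1. The two ring double bonds as drawn are C6-C9 and C7-C5.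

In both reactions C1-C7 forms and C1-C2 breaks, which puts the ester group on the ring neighbour of its old carbon. C6-C9 drops to a single bond, and so does C7-C5; C2-C9 rises to a double bond, and so does C5-C6.

The one change is the group on C7. In the cyanomethyl member, C7 bears a methylene carbon carrying a cyano group; in the isopropoxy member, it bears an oxygen carrying an isopropyl group. This group stands directly on the atom that takes the new bond to C1, and next to C2, the atom whose bond to C1 breaks.

Each product is again a cyclopentadiene. C7 is now its saturated carbon, holding the ester group and the varied group, and C2 is a double-bonded ring carbon that keeps its methyl group.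

The barriers are given in electronic energy, in the gas phase; at 1.0 kcal/mol or less a gap counts as too close to call; one set of geometries, from B3LYP-D3(BJ)/def2-SVP, serves both levels; the two barriers have the same kind of zero: the reactant at its lowest located minimum.

At B3LYP/def2-SVP the barrier is 31.9 kcal/mol for the cyanomethyl member and 34.2 kcal/mol for the isopropoxy member: the cyanomethyl member has the lower barrier, by 2.3 kcal/mol.

At B3LYP-D3(BJ)/def2-SVP the calculation gives 31.1 kcal/mol for the cyanomethyl member and 33.8 kcal/mol for the isopropoxy member; the gap is 2.7 kcal/mol, and the lower barrier is the cyanomethyl member's.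

Set against B3LYP/def2-SVP, B3LYP-D3(BJ)/def2-SVP moves the cyanomethyl member's barrier by -0.8 kcal/mol and the isopropoxy member's by -0.4 kcal/mol; the gap between the two, counted as the isopropoxy member's barrier less the cyanomethyl member's, changes from +2.3 kcal/mol to +2.7 kcal/mol, by 0.4 kcal/mol.

Among 155 counted pairs that 129 reactions of the class form, the median size of a barrier's move is 0.6 kcal/mol, that of a gap's move 0.3 kcal/mol; 0.6 kcal/mol or less is the move of eight gaps in ten; counted over the 65 pairs whose gap is called at B3LYP/def2-SVP: the same order at B3LYP-D3(BJ)/def2-SVP in 56, the other order in none, too close to call in 9; this pair is among those counted.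

With a further pair of the class in view, the gap at B3LYP-D3(BJ)/def2-SVP is usually found within 0.6 kcal/mol of the gap at B3LYP/def2-SVP; a barrier by itself moves by 0.6 kcal/mol in the median, at least twice as far as a gap (0.3 kcal/mol); none of these numbers says how accurate either level is.

This pair's own move of the gap, 0.4 kcal/mol, lies within the 0.6 kcal/mol that covers eight cases of ten; the pair's order holds: the cyanomethyl member has the lower barrier at B3LYP/def2-SVP and at B3LYP-D3(BJ)/def2-SVP.

How often such an estimate holds was counted on some computed cases of the class; for further cases it may hold less often.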